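Question: how do the two orientations in which `CC(=O)C=[N+]=[N-]` can add across `CC#CCC(=O)OC` compare, bond by bond and barrier by barrier?

Start with the drawn structures. In the labelled diazo ketone `CC(=O)[CH:5]=[N+:9]=[N-:3]`, the acetyl group sits on the diazo carbon C5. C5 is joined to N9, and N9 is joined to the terminal nitrogen N3. The alkyne `COC(=O)C[C:2]#[C:1]C` has two different ends. C1 carries a methyl group. C2 carries a methylene group, and that methylene group carries the ester group, with one carbon between C2 and the ester carbonyl.

C5 and N3 are the two ends of the three-atom chain, and each must bond to one alkyne carbon. This leaves two ways to join them. Path 1 forms C5-C1 and N3-C2: `CC(=O)[CH:5]=[N+:9]=[N-:3].COC(=O)C[C:2]#[C:1]C>>COC(=O)C[C:2]1=[C:1](C)[C@H:5](C(C)=O)[N:9]=[N:3]1`. Path 2 forms C5-C2 and N3-C1: `CC(=O)[CH:5]=[N+:9]=[N-:3].COC(=O)C[C:2]#[C:1]C>>COC(=O)C[C:2]1=[C:1](C)[N:3]=[N:9][C@@H:5]1C(C)=O`. Each path forms two bonds and closes a five-membered ring of C5, N9, N3 and the two alkyne carbons. On either path C5-N9 drops to a single bond in the drawn product, and the triple bond between the alkyne carbons becomes the double bond of the ring. In the product of path 1 the acetyl-bearing C5 is bonded to the methyl-bearing C1, and N3 is bonded to C2 with its methylene ester arm. In the product of path 2 the acetyl-bearing C5 is bonded to C2, and N3 is bonded to the methyl-bearing C1.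

The forecaster reasoned that both alkyne substituents were saturated carbons and that any bias would be inductive. It argued that the ester group would withdraw density from C2 and make C2 the more electrophilic alkyne carbon, a ranking that is probably mistaken, since such a pull usually leaves the far carbon, C1, the more electron-poor. The forecaster judged C5 to be the nucleophilic end of the dipole and N3 the electrophilic end. The forecaster expected that C5 would bond to C2 and N3 to C1, the connections of path 2. It reasoned that path 1 would bring the acetyl-bearing carbon to the smaller methyl end, but that the flexible ester arm could rotate away from the acetyl group. The forecaster expected that the inductive effect would decide the matter and that path 2 would have the lower barrier.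

Unless something else is named, barriers are counted from the separated molecules and given in electronic energy, in the gas phase, at ωB97M-V/def2-TZVP//B3LYP-D3(BJ)/def2-SVP. The blind forecast that path 2 would have the lower barrier does not hold: the barrier in electronic energy above the separated molecules at ωB97M-V/def2-TZVP//B3LYP-D3(BJ)/def2-SVP in the gas phase on path 1, 17.4 kcal/mol, and that on path 2, 17.2 kcal/mol, are about the same.

Now the transition states themselves. In both, the reacting atoms form a ring of five atoms, and the carbonyl group on C5 is s-trans, its oxygen on the side of its bond to C5 away from the double bond C5-N9. The bond orders are of Wiberg's kind, in the IAO basis, at B3LYP-D3(BJ)/def2-SVP. At each transition state the questions are how long the two new bonds are and how far their bond orders have come.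

Path 1 shows 2.26 Å for C5-C1 and 2.19 Å for N3-C2 at the transition state of path 1. In bond order, C5-C1 has covered 30% of the way to its product bond order, and N3-C2 has covered 28% of the way to its product bond order.

Path 2 shows 2.25 Å for C5-C2 and 2.23 Å for N3-C1 at the transition state of path 2. In bond order, C5-C2 has covered 29% of the way to its product bond order, and N3-C1 has covered 27% of the way to its product bond order.

For the position along the path, the transition state is early in both paths.

Set side by side, the barrier in electronic energy above the separated molecules at ωB97M-V/def2-TZVP//B3LYP-D3(BJ)/def2-SVP in the gas phase of path 2 and that of path 1 lie 0.2 kcal/mol apart, which counts as about the same. Path 2 and path 1 lie too close to name a winner.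

Beyond each transition state the ring closes to the drawn product. Path 1 comes to a reaction energy on path 1 of -51.8 kcal/mol in electronic energy between the separate, relaxed molecules of the two sides at ωB97M-V/def2-TZVP//B3LYP-D3(BJ)/def2-SVP in the gas phase. Path 2 comes to a reaction energy on path 2 of -52.8 kcal/mol in electronic energy between the separate, relaxed molecules of the two sides at ωB97M-V/def2-TZVP//B3LYP-D3(BJ)/def2-SVP in the gas phase.

A second pair of barriers comes from the optimisation itself: the barrier in electronic energy above the separated molecules at B3LYP-D3(BJ)/def2-SVP in the gas phase on path 1, 12.4 kcal/mol, and that on path 2, 12.1 kcal/mol, are about the same.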